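Phenoxy member: `C[C:1]#[N+:4][CH-:3][C:7](Oc1ccccc1)=[CH2:9]>>C[C:1]1=[N:4][CH:3]=[C:7](Oc2ccccc2)[CH2:9]1`

Cyanomethyl member: `C[C:1]#[N+:4][CH-:3][C:7](CC#N)=[CH2:9]>>C[C:1]1=[N:4][CH:3]=[C:7](CC#N)[CH2:9]1`

Taken from left to right as drawn, each of the two reactions is a 1,5-electrocyclisation of a C-vinyl nitrile ylide.

One change separates the two: the group on C7 is a phenoxy group in the phenoxy member and a cyanomethyl group in the cyanomethyl member. The rest of these notes on the drawing covers both. Left-hand side: an open chain, with a methyl group on C1, C1 triple-bonded to N4, N4 bonded to C3, C3 bonded to C7, and C7 double-bonded to the terminal methylene carbon C9. Formal charges there: plus on N4, minus on C3. Right-hand side: a neutral five-membered ring of C1, N4, C3, C7 and C9. New on the right: the C1-C9 bond, which closes that ring, and the double bond C3-C7, where the left has a single bond. Gone from the left: the triple bond C1-N4, now a double bond, and the double bond C7-C9, now a single bond. No bond breaks. Where the group sits: on C7 on both sides, directly on an atom whose bonds change, and next to C9, one end of the new bond. The phenoxy group is attached through its oxygen, the cyanomethyl group through its methylene carbon. On the right C7 is a ring atom, and the group stands outside the ring.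

Lower means further towards the negative; at 1.0 kcal/mol or less apart, two reaction energies are too close to call; a reaction energy is, for both members, the difference between the reactant and the product, each at its lowest located minimum, left-hand side subtracted from right-hand side; the four numbers rest on the structures optimised at B3LYP-D3(BJ)/def2-SVP; gas phase and electronic energy are common to the four reaction energies.

For the reaction energy at B3LYP/def2-SVP the calculation returns -38.0 kcal/mol for the phenoxy member and -41.1 kcal/mol for the cyanomethyl member: a difference of 3.1 kcal/mol, and the cyanomethyl member lies lower.

The phenoxy member has a reaction energy of -38.9 kcal/mol at B3LYP-D3(BJ)/def2-SVP, the cyanomethyl member one of -41.4 kcal/mol: the cyanomethyl member is lower in reaction energy by 2.5 kcal/mol.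

Run the cyanomethyl member's reaction forwards and the phenoxy member's backwards, on paper: the energy of that exchange is the cyanomethyl member's reaction energy less the phenoxy member's.

On going from B3LYP/def2-SVP to B3LYP-D3(BJ)/def2-SVP the reaction energy of the phenoxy member shifts by -0.9 kcal/mol, the one of the cyanomethyl member by -0.3 kcal/mol; with its sign, the difference is -3.1 kcal/mol before and -2.5 kcal/mol after the change, 0.6 kcal/mol apart.

In this class, where 121 pairs of 108 reactions are counted, a reaction energy shifts by 0.9 kcal/mol in the median, a difference by 0.5 kcal/mol (sizes only); eight in ten differences change by 0.9 kcal/mol at most; 87 pairs can be ranked at B3LYP/def2-SVP, and at B3LYP-D3(BJ)/def2-SVP the ranking is unchanged in 78, reversed in none and lost, as too close, in 9; this pair is one of the pairs counted for the class.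

On a further pair from this class, no correction is applied: the difference at B3LYP/def2-SVP is taken over at B3LYP-D3(BJ)/def2-SVP, and eight times out of ten that misses by 0.9 kcal/mol or less; in 78 of the 87 ranked pairs the lower member stays the same; a difference changes by 0.5 kcal/mol in the median, a reaction energy on its own shifts by 0.9 kcal/mol: more, though not twice as much; the 0.9 kcal/mol reflects how the differences scatter, not how accurate either level is.

Held against that rule, this pair's difference changes by 0.6 kcal/mol, within the rule's 0.9 kcal/mol; the cyanomethyl member stays the lower member, at B3LYP/def2-SVP and at B3LYP-D3(BJ)/def2-SVP.

How often such an estimate holds was counted on some computed cases of the class; for further cases it may hold less often.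

On the same geometries the more reliable ωB97M-V/def2-TZVP gives reaction energies of -47.1 kcal/mol for the phenoxy member and -51.1 kcal/mol for the cyanomethyl member.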